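`C[C@:7]1([CH:1]=O)[CH:4]=[CH:3][CH:5]=[C:8]1c1ccc(Cl)cc1>>C[C:7]1=[CH:4][CH:3]=[CH:5][C@@:8]1(c1ccc(Cl)cc1)[CH:1]=O`

`C[C@@:7]1([CH:1]=O)[CH:4]=[CH:3][CH:5]=[C:8]1C1CCCC1>>C[C:7]1=[CH:4][CH:3]=[CH:5][C@:8]1(C1CCCC1)[CH:1]=O`

Taken from left to right as drawn, the one reaction is a [1,5]-sigmatropic shift of an acyl group around a cyclopentadiene ring and so is the other.

Same in the 4-chlorophenyl member and the cyclopentyl member: a ring of five carbons, C7, C4, C3, C5 and C8, a methyl group on C7, and a formyl group whose carbon is C1. The left-hand side of each is a cyclopentadiene in which C7 is the ring carbon with four single bonds: to the methyl group, to C1, to C4 and to C8. The right-hand side of each is again a cyclopentadiene, now with C8 as that carbon: its four single bonds go to the changed group, to C1, to C5 and to C7. Bonds, for both members: the right-hand side has C1-C8, and C1-C7 is gone. In the ring, C7-C4 and C5-C3 rise to double bonds, and C8-C5 and C3-C4 drop to single bonds.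

The one changed group is the substituent on C8: a 4-chlorophenyl group in the 4-chlorophenyl member, a cyclopentyl group in the cyclopentyl member. Each is joined to C8 through one of its own ring carbons. It stands on C8 on both sides, so it is directly on an atom whose bonds change. On the left-hand side C8 is the ring neighbour of C7, the atom that holds C1; on the right-hand side C8 holds C1 itself.

Right-hand side less left-hand side, taken between the reactant and the product, each at its lowest located minimum: that is either member's reaction energy; the structures of reactants and products were optimised once, at B3LYP-D3(BJ)/def2-SVP, and their harmonic frequencies come from that level too; which member has the lower, that is the more negative, reaction energy is said only for differences above 1.0 kcal/mol; the four reaction energies are computed at B3LYP-D3(BJ)/def2-SVP for the gas phase; each free energy is that of ideal gases at 1 atm and 298.15 K.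

The 4-chlorophenyl member has a reaction energy of 4.9 kcal/mol in electronic energy, the cyclopentyl member one of -0.9 kcal/mol, so that the cyclopentyl member lies 5.8 kcal/mol lower.

In free energy the 4-chlorophenyl member shows a reaction energy of 4.3 kcal/mol, the cyclopentyl member one of -0.5 kcal/mol, so that the cyclopentyl member lies 4.8 kcal/mol lower.

On paper, the cyclopentyl member's reaction forwards and the 4-chlorophenyl member's backwards add up to an exchange, whose energy is the cyclopentyl member's reaction energy less the 4-chlorophenyl member's.

On going from electronic energy to free energy the reaction energy of the 4-chlorophenyl member shifts by -0.6 kcal/mol, the one of the cyclopentyl member by +0.4 kcal/mol; with its sign, the difference is -5.8 kcal/mol before and -4.8 kcal/mol after the change, 1.0 kcal/mol apart.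

The count for this class covers 126 pairs built from 121 reactions: the median shift of a reaction energy is 0.8 kcal/mol in size, the median change of a difference 0.4 kcal/mol; eight in ten differences change by 1.1 kcal/mol or less; for the 60 pairs that can be ranked in electronic energy, the ranking in free energy is the same in 49, reversed in none and too close to call in 11; that count includes this pair.

For one more pair from the class, the difference in electronic energy is kept as the estimate in free energy, with 1.1 kcal/mol either way covering eight cases out of ten; of the 60 ranked pairs the ranking survives in 49; the 0.4 kcal/mol of a difference compares with 0.8 kcal/mol for a reaction energy on its own: at least double; agreement between the two settings is counted; the accuracy of the harmonic treatment is a separate matter.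

The rule, applied to this pair, misses by 1.0 kcal/mol, within the 1.1 kcal/mol allowed; and the cyclopentyl member keeps the lower reaction energy from electronic energy to free energy.

How often such an estimate holds was counted on some computed cases of the class; for further cases it may hold less often.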